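The oxazol-2-yl member is drawn as `CC[N+:1](=[CH2:4])[O-:2].c1coc([C:6]#[N:7])n1>>CC[N:1]1[CH2:4][N:7]=[C:6](c2ncco2)[O:2]1`, and the propyl member as `CC[N+:1](=[CH2:4])[O-:2].CCC[C:6]#[N:7]>>CCC[C:6]1=[N:7][CH2:4][N:1](CC)[O:2]1`. Read from left to right, both reactions drawn here are of one class: each is a 1,3-dipolar cycloaddition of a nitrone to a cyano group. Both members share one nitrone, in which N1 carries an ethyl group, a double bond to the methylene carbon C4 and a single bond to O2; N1 bears the positive formal charge and O2 the negative one. Both also have a cyano group, with C6 triply bonded to N7. In each reaction two bonds form: C4-N7 and O2-C6. No bond breaks as drawn; C4-N1 drops to a single bond, and N7-C6 goes from a triple to a double bond. The one group that is changed sits on C6, an atom that gains a bond to O2. In the oxazol-2-yl member that group is a five-membered ring holding one oxygen and one nitrogen, joined to C6 through the ring carbon between those two atoms. In the propyl member it is an unbranched chain of three carbons, joined to C6 through its end carbon. Each product is a neutral five-membered ring running O2, N1, C4, N7, C6, with the ethyl group on N1, a double bond N7-C6 and the changed group on C6. For either member a barrier is the height above the separated molecules; one set of geometries, from the gas phase, serves both media; all barriers here are electronic energies from one level, B3LYP-D3(BJ)/def2-SVP; gaps of 1.0 kcal/mol or less are left uncalled. In the gas phase the calculation gives 7.6 kcal/mol for the oxazol-2-yl member and 10.6 kcal/mol for the propyl member: the oxazol-2-yl member has the lower one, by 3.0 kcal/mol. In a conductor-like polarizable continuum model of toluene one finds a barrier of 8.5 kcal/mol for the oxazol-2-yl member and of 13.2 kcal/mol for the propyl member; the gap is 4.7 kcal/mol, and the lower barrier is the oxazol-2-yl member's. From the gas phase to the conductor-like model of toluene the oxazol-2-yl member's barrier moves by +0.9 kcal/mol and the propyl member's by +2.6 kcal/mol; with its sign, as the propyl member's barrier less the oxazol-2-yl member's, the gap reads +3.0 kcal/mol and then +4.7 kcal/mol: a move of 1.7 kcal/mol. Over 36 counted pairs, made of 31 reactions of this class, by size, the median move is 2.2 kcal/mol for a barrier and 0.5 kcal/mol for a gap, and eight gaps of ten move by 1.5 kcal/mol or less; 26 of the pairs have a gap that is called in the gas phase: in the conductor-like model of toluene the order is kept in 23 of these, turned round in none and too close to call in 3; this pair is one of those counted. Turning to a further pair of the class, the estimate of the gap in the conductor-like model of toluene is the gap in the gas phase, to within 1.5 kcal/mol in eight cases of ten; a barrier by itself moves by 2.2 kcal/mol in the median, at least twice as far as a gap (0.5 kcal/mol); how true the continuum model is lies outside these numbers. This pair's own move of the gap, 1.7 kcal/mol, lies beyond the 1.5 kcal/mol of eight in ten; and the order stands: the lower barrier is the oxazol-2-yl member's in the gas phase and in the conductor-like model of toluene.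

How often such an estimate holds was counted on some computed cases of the class; for further cases it may hold less often.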